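`CCC(=O)[C:5]1=[C:6](C#N)[C:2](=[O:3])[C:9](=[O:7])[O:8]1`

Take the ring as drawn and read round it with me. C5 carries an acyl group and is joined by a double bond to C6. C6 carries the cyano group. Next comes C2, a ring carbonyl carbon with O3, and beside it C9, a second carbonyl carbon with O7. O8 is the ring oxygen, joined to C9 and to C5, and that closes a five-membered ring.

Here is the reaction: `CCC(=O)[C:5]1=[C:6](C#N)[C:2](=[O:3])[C:9](=[O:7])[O:8]1>>CCC(=O)[C:5]([C:6](C#N)=[C:2]=[O:3])=[O:8].[C-:9]#[O+:7]`. The step drawn here, read from left to right, is a loss of carbon monoxide from a furan-2,3-dione to an alpha-oxoketene.

What must happen, from the drawing alone? O8-C9 breaks and C9-C2 breaks, so C9 leaves with O7 as carbon monoxide. No new bond forms. Around the remaining atoms, O8-C5 rises to a double bond, C2-C6 rises to a double bond, and C6-C5 drops to a single bond; in the departing carbon monoxide, C9-O7 rises to a triple bond.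

Which of the two should go first? The forecaster reasoned that C9-C2 would be the weaker bond since it joins two carbonyl carbons. Its cleavage should build the ketene at C2 directly, with help from the cyano group on C6. O8-C9 was expected to be the stronger bond. The forecaster expected C9-C2 to stretch ahead of O8-C9 on a path of one stage through one saddle. The transition state should be central. The forecaster judged that the acyl and cyano groups should stabilise the ketene, and it guessed the barrier from there.

Now you walk the path, and two conventions come along. Unless something else is named, an energy here is an electronic energy at B3LYP-D3(BJ)/def2-SVP in the gas phase and a barrier is counted from the minimum at the reactant end of the path. Bond orders are Wiberg bond orders in the IAO basis and charges are IAO charges.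

How many stages does the path have? The blind forecast that the path would run in one stage holds: the path has a single stage.

Put your eye on C9 and its two bonds, O8-C9 and C9-C2. The point at 1% of the stretch of the path in which the bonds change has an electronic energy at B3LYP-D3(BJ)/def2-SVP in the gas phase of 4.5 kcal/mol above the minimum at the reactant end of the path, with 1.49 Å for O8-C9 (bond order 0.85), 1.59 Å for C9-C2 (0.85).

Do those two bonds change together or one after the other? O8-C9 reaches half of its change at 23% of the stretch of the path in which the bonds change, and C9-C2 reaches half of its change at 45% of that stretch. The blind forecast that C9-C2 would change before O8-C9 along the path does not hold: along the path C9-C2 lags behind O8-C9.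

Where does the transition state lie? 53% of the stretch of the path in which the bonds change lies before the transition state. O8-C9 is further along than C9-C2 at the transition state. As for its character, the blind forecast that the transition state would be central does not hold: at the transition state the two breaking bonds stand, on average, at 72% of their change in bond order; under 40% counts as early and over 60% as late, so it is late; the per cent of the stretch measures something else, the place on the way.

How high is that saddle? The calculation gives a 26.2 kcal/mol barrier above the minimum at the reactant end of the path, in electronic energy at ωB97M-V/def2-TZVP//B3LYP-D3(BJ)/def2-SVP in the gas phase. On the path itself you have a 27.5 kcal/mol barrier above the minimum at the reactant end of the path, in electronic energy at B3LYP-D3(BJ)/def2-SVP in the gas phase. The blind forecast of 31.0 kcal/mol for the barrier in electronic energy above the minimum at the reactant end of the path at B3LYP-D3(BJ)/def2-SVP in the gas phase proved 3.5 kcal/mol too high.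

Go on past the saddle and return to C9 and its two bonds. The point at 98% of the stretch of the path in which the bonds change has an electronic energy at B3LYP-D3(BJ)/def2-SVP in the gas phase of 23.9 kcal/mol above the minimum at the reactant end of the path, with 2.51 Å for O8-C9 (bond order 0.06), 2.68 Å for C9-C2 (0.05). The point at 98% of that stretch is not the path's end: its energy stands 5.9 kcal/mol above the minimum at the product end of the path. The step has a reaction energy of 18.0 kcal/mol between the minima at the two ends of the path, in electronic energy at B3LYP-D3(BJ)/def2-SVP in the gas phase. B3LYP-D3(BJ)/def2-SVP puts this step's reaction energy too high: on the same geometries ωB97M-V/def2-TZVP gives +10.5 kcal/mol.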